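Question: for the rearrangement `C[C@:8](O)([C:5]#[N:9])[C:1]#[CH:7]>>C[C:8](O)=[C:1]=[CH:7][N+:9]#[C-:5]`, how high is the barrier, how long are the two changing bonds at the saddle point, and where on the path does the transition state lie?

On seeing the structures, the forecaster thought of a shift of the cyano group across a propargyl frame. It reasoned that the hydroxyl and methyl groups on C8 should let that carbon carry positive charge as the cyano group departs. The forecaster argued that the nitrogen end would be nucleophilic enough to attack the terminal alkyne carbon. Against this, the forecaster pictured a cyano unit that would have to bend within the ring of reacting atoms, and it reasoned that the step should cost energy overall. The forecaster concluded that such a migration would be costly, and it guessed the barrier on that ground. Both changing bonds were expected to be stretched to a like degree at the saddle point, with the new bond expected to be the shorter of the two. From lengths that would lie close to neither end of the path, the forecaster inferred a central transition state.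

Now the structures as drawn. In `[CH:7]#[C:1][C@@:8](C)(O)[C:5]#[N:9]` the carbon C8 bears a methyl group, a hydroxyl group, the cyano group through C5 and the ethynyl group through C1. On the way to `[C-:5]#[N+:9][CH:7]=[C:1]=[C:8](C)O` C8-C5 breaks and C7-N9 forms. The reacting atoms N9, C5, C8, C1 and C7 make a ring of five atoms at the transition state.

The geometry comes next. The bond to be broken starts with a C8-C5 distance of 1.49 Å at the reactant end of the path. The optimised saddle point has a C8-C5 distance of 2.61 Å at the transition state. On this bond, the forecast of 2.15 Å for C8-C5 was 0.46 Å too short. The contact between nitrogen and the terminal carbon appears there with a C7-N9 distance of 2.52 Å, and its goal is a C7-N9 distance of 1.39 Å at the product end of the path. The blind forecast of 2.05 Å for C7-N9 at the transition state was 0.47 Å too short.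

How far have the bonds changed at this point? A word on terms: by bond order is meant the Wiberg bond order in the IAO basis, by charge the IAO charge, at B3LYP-D3(BJ)/def2-SVP. In the calculation, C8-C5 stands at 84% of its change in bond order at the transition state, while C7-N9 stands at 8% of its change in bond order. At the transition state, C7-N9 is less advanced than C8-C5. For the pair, the two forming and breaking bonds have made 46% of their change in bond order on average at the transition state. Concerning the place of the saddle point on the path, the blind forecast that the transition state would be central holds: this is a central transition state.

The charges tell of the departing group. The calculation assigns C5 with a charge of 0.11 e at the reactant end of the path and C5 with a charge of -0.33 e at the transition state. Its former partner is C8 with a charge of 0.22 e at the reactant end of the path and C8 with a charge of 0.42 e at the transition state.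

The energies remain, and their convention is this: unless something else is named, an energy here is an electronic energy at M06-2X/def2-TZVP on geometries from B3LYP-D3(BJ)/def2-SVP in the gas phase, and a barrier is counted from the minimum at the reactant end of the path. Between the two ends the calculation finds a reaction energy of 8.6 kcal/mol in electronic energy between the minima at the two ends of the path at M06-2X/def2-TZVP//B3LYP-D3(BJ)/def2-SVP in the gas phase. The climb to the saddle point is a barrier in electronic energy above the minimum at the reactant end of the path at M06-2X/def2-TZVP//B3LYP-D3(BJ)/def2-SVP in the gas phase that comes to 72.7 kcal/mol. For that quantity, the blind forecast of 42.0 kcal/mol for the barrier in electronic energy above the minimum at the reactant end of the path at M06-2X/def2-TZVP//B3LYP-D3(BJ)/def2-SVP in the gas phase was 30.7 kcal/mol too low.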